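What actually changes in this ring when it closes on itself, and how far does the barrier of such a step depend on the calculation behind it?

Let's start with the groups in the drawing, `C[c:7]1[cH:1]o[cH:4][c:9]1N>>C[C:7]1=[C:9](N)[CH:4]2O[CH:1]21`: a methyl group sits on C7, an amino group sits on C9, and C1 and C4 each carry one hydrogen. Steps of two public data sets, computed anew, with the same pattern of forming, breaking and order-changing bonds between the same elements make up its class.

Now take the reactant slowly. It is a furan, a five-membered ring of one oxygen and four carbons. Go round the ring and you meet the oxygen, C1, C7, C9, C4, and then the oxygen again. C1 and C4 are therefore the two carbons bonded to the oxygen, and C7 and C9 are the two carbons bonded to each other on the opposite side of the ring. Each substituent stands next to a carbon of the new bond: the methyl-bearing C7 is bonded to C1, and the amino-bearing C9 is bonded to C4. Written with alternating bonds, the ring has one double bond between C1 and C7, a second between C4 and C9, and a single bond between C7 and C9.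

Four bonds change in this step. C4-C1 forms, straight across the ring. C7-C1 drops to a single bond, and C9-C4 drops to a single bond. C9-C7 rises to a double bond. No bond breaks, and no hydrogen moves.

The product is bicyclic. New in it are a three-membered ring of C1, C4 and the oxygen and a four-membered ring of C1, C7, C9 and C4, and the two rings share C4-C1. C1 and C4 each now bear a hydrogen, the oxygen and two ring carbons.

On geometries from B3LYP-D3(BJ)/def2-SVP throughout: electronic energies in the gas phase, with barriers from the minimum at the reactant end of the path. 96.5 kcal/mol at M06-2X/def2-TZVP, 95.1 kcal/mol at ωB97M-V/def2-TZVP: this step's barrier moves by -1.4 kcal/mol between the two. That move has a median of -1.2 kcal/mol in its class (59 steps computed alike) and runs from -2.1 kcal/mol to -0.6 kcal/mol in eight of ten: this step lies inside that span. In eight of ten or more of these steps the class's median, added to the barrier at M06-2X/def2-TZVP, gave the barrier at ωB97M-V/def2-TZVP to within 0.9 kcal/mol: on a next step of the class computed alike allow for that much. This step's own sum, 95.3 kcal/mol, misses its barrier at ωB97M-V/def2-TZVP by 0.2 kcal/mol: within the allowance; without the median added the miss is 1.4 kcal/mol; this step is itself among the 59 steps counted.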